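Begin with me at the reactant end of the path, before any bond has started to change. Here is the whole step as drawn: `CO[C:7]1=[C:1](C)[C@H:3]2[C:5](=O)[O:11][C@:8]1(C(F)(F)F)[CH:2]=[CH:4]2>>O=[C:5]=[O:11].CO[c:7]1[c:8](C(F)(F)F)[cH:2][cH:4][cH:3][c:1]1C`. The step drawn here, read from left to right, is a retro-Diels-Alder loss of carbon dioxide from the bicyclic adduct of a 2-pyrone and an alkyne.

What are you looking at on the left? Take the two carbons C3 and C8 as your anchors. They are the bridgeheads of the bicycle, and three bridges of two atoms each run between them: C1 and C7, C4 and C2, C5 and O11. The two carbon bridges, with C3 and C8, make up a six-membered carbon ring, and each of them is drawn with a double bond, C1-C7 and C4-C2. The remaining bridge is a lactone link: C5 carries a doubly bonded oxygen and is tied through O11 to C8.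

What sits on these atoms? C8 bears the trifluoromethyl group, and C3 bears one hydrogen. Next to C8 stands C7 with a methoxy group, and next to C3 stands C1 with a methyl group. C2 and C4 each carry one hydrogen.

Which bonds have to go? Read the two sides against each other. On the right you find carbon dioxide and a benzene ring, with no link between them. So two bonds break in this step: C3-C5 breaks and C8-O11 breaks. No new bond joins two atoms that were apart.

What becomes of the pieces? C5 and O11 leave as carbon dioxide, and O11-C5 rises to a double bond. The six ring carbons stay bonded in one ring, which is now the benzene ring. C3-C4, C3-C1, C2-C8 and C8-C7, drawn single in the adduct, gain double-bond character. C1-C7 and C4-C2, drawn double in the adduct, become bonds of the benzene ring. In the product, C7 holds its methoxy group between C1 with the methyl group and C8 with the trifluoromethyl group, while C3, C4 and C2 each carry one hydrogen.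

Counted from the minimum at the reactant end of the path, the energies are electronic, at B3LYP-D3(BJ)/def2-SVP in the gas phase; how far a bond has come is measured by the share made of its change in Wiberg bond order from end to end of the path. The step has a barrier of 15.4 kcal/mol and a reaction energy of -54.8 kcal/mol. The saddle point has C3-C5 at 1.73 Å (bond order 0.67) and C8-O11 at 1.92 Å (bond order 0.44). On the mean the two breaking bonds have come 39% of their way at the saddle point; the 372 steps of its class computed alike show a median of 39%, eight of ten between 36% and 41%: this step lies inside that span. These steps split at their median reaction energy, -53.4 kcal/mol: the more downhill half has its saddle points at a median of 39%, the other half at 39%: within a point of each other: in this class the two halves do not part; this step is of the more downhill half. Its class beside two others computed alike, in the order of their median reaction energies; each gives that median and the median of how far the bonds have come at the saddle points: this step's own class, 372 steps: -53.4 kcal/mol, 39%; 227 steps of the kind a 1,3-dipolar cycloaddition of an azimine to an alkene: -29.2 kcal/mol, 38%; 79 steps of the kind a 1,3-dipolar cycloaddition of nitrous oxide to an alkene: +0.9 kcal/mol, 42%. Of every 100 steps of this step's class 0 have the bond in C3-C5's place further along at the saddle point, 83 the one in C8-O11's place, and in 17 the two are level or no call can be made; in this step C8-O11 is the further along. Within 3 points of the median of this step's class: there lie eight of ten or more of its steps, and so much a next step of the class has to allow for. At the more reliable ωB97M-V/def2-TZVP the median reaction energy for the 1,3-dipolar cycloaddition of nitrous oxide to an alkene would be about -5 kcal/mol in place of +0.9 kcal/mol, so over half of the steps counted for it are downhill, not uphill.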